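On the left of `[BH3-:4][NH3+:6].FC(F)(F)[C:8](c1ccc(Br)cc1)=[O:5]>>[BH2:4][NH2:6].FC(F)(F)[C@H:8](c1ccc(Br)cc1)[OH:5]`, the carbonyl carbon C8 bears a trifluoromethyl group and a para-bromophenyl ring, with the bromine on the ring position opposite the bond to C8, while B4 and N6 are bonded to each other and each carries three hydrogens. As drawn, from left to right, this step is a transfer of two hydrogens from an amine borane to a carbonyl group. The amine borane is `[BH3-:4][NH3+:6]`, ammonia borane, drawn with a formal negative charge on B4 and a formal positive charge on N6; H4 is one of the hydrogens on B4, and H6 is one of those on N6. The carbonyl partner is the ketone `[O:5]=[C:8](c1ccc(Br)cc1)C(F)(F)F`, in which O5 has C8 as its only bonded neighbour, through a double bond. On the product side stand two molecules. The first, `[BH2:4][NH2:6]`, is aminoborane: B4 and N6 each keep two hydrogens, and neither atom bears a formal charge. The second, `[OH:5][C@@H:8](c1ccc(Br)cc1)C(F)(F)F`, is an alcohol whose carbon C8 carries four different groups, namely the former H4, the hydroxyl oxygen O5, the trifluoromethyl group and the para-bromophenyl ring, and it is drawn with one defined configuration at that centre. H4 passes from B4 to C8, so B4-H4 breaks and H4-C8 forms. H6 passes from N6 to O5, so H6-N6 breaks and H6-O5 forms. C8-O5 drops to a single bond. One set of geometries, optimised at B3LYP-D3(BJ)/def2-SVP, serves both levels; each reaction energy is taken between the separate, relaxed molecules of the two sides; the energies are electronic, in the gas phase. This step's reaction energy is -29.3 kcal/mol at M06-2X/def2-TZVP and -27.1 kcal/mol at ωB97M-V/def2-TZVP: a shift of +2.2 kcal/mol. In this class, with 296 steps counted, the median shift is +2.3 kcal/mol, with eight of ten between +2.0 kcal/mol and +2.7 kcal/mol; this step, one of those counted, lies inside that span. For a further step in this class, the class's rule gives that step's reaction energy at ωB97M-V/def2-TZVP as the one at M06-2X/def2-TZVP plus 2.3 kcal/mol, usually to within 0.4 kcal/mol (how far that span reaches from its median); the margin is on the shift between the two levels alone, not on how accurate either level is. On this step: -29.3 kcal/mol plus 2.3 kcal/mol gives -27.0 kcal/mol; the calculation at ωB97M-V/def2-TZVP has -27.1 kcal/mol, a gap of 0.1 kcal/mol, inside the margin.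

How often such an estimate holds was counted on some computed cases of the class; for further cases it may hold less often.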